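`Cl[C:7]#[N+:4][O-:2].CC(C)(C)C(=O)[CH:5]=[CH2:8]>>CC(C)(C)C(=O)[C@H:5]1[C:7](Cl)=[N:4][O:2][CH2:8]1`

`[CH:7]#[N+:4][O-:2].CC(C)(C)C(=O)[CH:5]=[CH2:8]>>CC(C)(C)C(=O)[C@@H:5]1[CH:7]=[N:4][O:2][CH2:8]1`

The two reactions shown share their class: either one, taken from left to right as drawn, is a 1,3-dipolar cycloaddition of a nitrile oxide to an alkene.

One atom tells the two apart: the chloro member carries chlorine on C7, and the hydrogen member carries hydrogen there. On the left-hand side of each reaction stand two molecules. One is the nitrile oxide, a chain of C7, N4 and O2 with a triple bond C7-N4, a positive charge on N4 and a negative charge on O2. The other is a ketone with a tert-butyl group on one side of its carbonyl and a vinyl group on the other; the double bond of that vinyl group is C5-C8, and C5 is the end attached to the carbonyl carbon. On the right-hand side of each reaction stands one molecule with no formal charges. Two new bonds form, C7-C5 and O2-C8. C5-C8 drops to a single bond, and C7-N4 is a double bond on the right-hand side. So C5, C7, N4, O2 and C8 make up a five-membered ring, with the carbonyl on C5. The changed group sits directly on C7, an atom whose bonds change: on the end carbon of the nitrile oxide on the left, and on the ring carbon between C5 and N4 on the right.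

Reactants and products keep the structures optimised at B3LYP-D3(BJ)/def2-SVP, at whichever level their energy is computed; one definition serves both members: right-hand side less left-hand side, taken between the separate, relaxed molecules of the two sides; neither the kind of energy nor the medium changes: each number is an electronic reaction energy in the gas phase; lower means more negative or less positive, and a lower member is named only where the two differ by more than 1.0 kcal/mol.

At B3LYP-D3(BJ)/def2-SVP the reaction energy of the chloro member is -51.1 kcal/mol and that of the hydrogen member -40.1 kcal/mol: a difference of 11.0 kcal/mol, and the chloro member lies lower.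

The chloro member's reaction energy at B3LYP-D3(BJ)/def2-TZVP amounts to -47.0 kcal/mol, the hydrogen member's to -36.7 kcal/mol; the two differ by 10.3 kcal/mol, with the chloro member the lower.

Subtracting the chloro member's reaction energy from the hydrogen member's gives the energy of a formal exchange: the hydrogen member's reaction forwards, the chloro member's backwards.

Between B3LYP-D3(BJ)/def2-SVP and B3LYP-D3(BJ)/def2-TZVP the shifts in reaction energy are +4.1 kcal/mol for the chloro member, +3.4 kcal/mol for the hydrogen member; the difference was +11.0 kcal/mol and becomes +10.3 kcal/mol: a change of 0.7 kcal/mol.

For 935 counted pairs from 1,017 reactions of the class, the median shift of a reaction energy is 4.4 kcal/mol in size, the median change of a difference 0.5 kcal/mol; eight in ten differences change by 0.9 kcal/mol or less; 676 pairs can be ranked at B3LYP-D3(BJ)/def2-SVP, and at B3LYP-D3(BJ)/def2-TZVP the ranking is unchanged in 591, reversed in none and lost, as too close, in 85; this pair was itself counted for the class.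

Given a further pair from this class, the difference at B3LYP-D3(BJ)/def2-TZVP can be put equal to the one at B3LYP-D3(BJ)/def2-SVP, a rule that is off by 0.9 kcal/mol or less eight times out of ten; of the 676 ranked pairs the ranking survives in 591; for a single reaction energy the median shift is 4.4 kcal/mol: at least twice a difference's 0.5 kcal/mol; what is measured is the change of level, not the error of either level.

In this pair the difference changes by 0.7 kcal/mol, within the rule's 0.9 kcal/mol; the ranking is the same both times: the chloro member lies lower at B3LYP-D3(BJ)/def2-SVP and at B3LYP-D3(BJ)/def2-TZVP.

How often such an estimate holds was counted on some computed cases of the class; for further cases it may hold less often.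

The reaction energies are better taken from ωB97M-V/def2-TZVP, which on the same geometries gives -57.8 kcal/mol for the chloro member and -46.0 kcal/mol for the hydrogen member.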